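In `C[S@+:1]([CH2:5][C:3](C1CCC1)=[CH2:9])[CH2-:8]>>C[S:1][CH2:8][CH2:9][C:3](C1CCC1)=[CH2:5]`, C9-C8 has to form and C5-S1 has to break. As drawn, from left to right, this step is a [2,3]-sigmatropic rearrangement of an allylic sulfonium or ammonium ylide.

The reactant `[CH2:9]=[C:3]([CH2:5][S@+:1]([CH2-:8])C)C1CCC1` is neutral overall and carries two formal charges: a positive one on the sulfur S1 and a negative one on the carbon C8. S1 bears three carbon groups: a methyl group, the methylene C8 with its negative charge, and the methylene C5. Its configuration is drawn as defined. C5 is bonded to C3, and C3 has a double bond to the terminal methylene C9. C3 also bears a cyclobutyl group, a saturated four-membered carbon ring, and none of the bonds of that ring changes as drawn. Counting from C8 through S1, C5 and C3 to C9 gives an open chain of five atoms, and its two ends, C8 and C9, are the atoms that have to bond.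

Two further bonds change in the drawing: C3-C5 rises to a double bond, and C9-C3 drops to a single bond. S1-C8 is drawn as a single bond on both sides of the arrow. At the saddle point the reacting atoms S1, C8, C9, C3 and C5 form a ring of five atoms.

What is new in the product `[CH2:5]=[C:3]([CH2:9][CH2:8][S:1]C)C1CCC1` is the C9-C8 bond, which makes a two-carbon link between S1 and C3, and the terminal double bond C3-C5. S1 is now an uncharged thioether sulfur bearing the methyl group and C8.

Counted from the reactant at its lowest located minimum: electronic energies, gas phase, geometries from B3LYP-D3(BJ)/def2-SVP throughout. The barrier of this step: 2.0 kcal/mol at B3LYP-D3(BJ)/def2-SVP; 3.9 kcal/mol at B3LYP-D3(BJ)/def2-TZVP; the move, +1.9 kcal/mol. Its class, 31 steps computed alike, has a median of +1.7 kcal/mol for that change, with eight of ten from -0.1 kcal/mol to +2.3 kcal/mol: this step lies inside that span. A next step of this class computed alike: its barrier at B3LYP-D3(BJ)/def2-SVP plus the class's median, give or take 1.8 kcal/mol, is what to expect at B3LYP-D3(BJ)/def2-TZVP: it held in eight of ten or more of these steps. On this step itself 2.0 kcal/mol with the median added gives 3.7 kcal/mol, 0.2 kcal/mol from the 3.9 kcal/mol at B3LYP-D3(BJ)/def2-TZVP: within that allowance; without the median added the miss is 1.9 kcal/mol; this step is one of the 31 steps counted.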